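Notes to self on this one. At the reactant end of the path, before any bond has started to change, there is one neutral molecule, `COC(=O)[c:6]1[n:4][n:5][n:8](C(C)C)[n:3]1`: a five-membered ring of one carbon and four nitrogens. The whole step as drawn is `COC(=O)[c:6]1[n:4][n:5][n:8](C(C)C)[n:3]1>>COC(=O)[C:6]#[N+:3][N-:8]C(C)C.[N:4]#[N:5]`. The step drawn here, read from left to right, is a loss of dinitrogen from a 2,5-disubstituted tetrazole to a nitrile imine.

Walk round the ring with the labels. C6 is the one ring carbon, bonded to N4 on one side and to N3 on the other. N4 is bonded to N5, N5 to N8, and N8 back to N3. That closes the five-membered ring. Now the substituents. C6 carries the methyl ester group, attached through the carbonyl carbon. N8 carries the isopropyl group, attached through the carbon that holds the two methyl groups. N3, N4 and N5 carry nothing beyond their ring neighbours. Note that N3 is the atom between the two substituted ring atoms: C6 and N8 are both bonded to it.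

Next, the bonds. Two ring bonds break, C6-N4 and N8-N5, and no new bond forms between atoms that were apart in the ring. Those two cuts divide the ring into two fragments. One fragment is N4 and N5, still bonded to each other, and it leaves as dinitrogen, `[N:4]#[N:5]`; N5-N4 is drawn there as a triple bond. The other fragment is the open chain `COC(=O)[C:6]#[N+:3][N-:8]C(C)C`. In this chain the methyl ester group is still on C6, and C6-N3 is drawn as a triple bond. N3 is still bonded to N8, and N8 still holds the isopropyl group. The formal charges in the chain are plus on N3 and minus on N8, so the chain is neutral overall. One molecule goes in and two come out.

So the question for this path: how far along it does the saddle point stand, and where does that put this step among its kind?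

Energies are electronic, at B3LYP-D3(BJ)/def2-SVP in the gas phase, counted from the minimum at the reactant end of the path; how far a bond has come means the share made of its change in Wiberg bond order between the path's two ends. The step has a barrier of 41.5 kcal/mol and a reaction energy of +20.2 kcal/mol. At the saddle point C6-N4 measures 1.81 Å (bond order 0.48) and N8-N5 measures 2.32 Å (bond order 0.23). On the mean the two breaking bonds have come 74% of their way at the saddle point; the 278 steps of its class computed alike show a median of 68%, eight of ten between 67% and 71%: this step lies over the upper end of that span. Cut in two at their median reaction energy, +19.6 kcal/mol, these steps stand so: the less uphill half has its saddle points at a median of 68%, the other half at 68%: within a point of each other: in this class the two halves do not part; this step is of the more uphill half. Three classes computed alike, in the order of their median reaction energies, each with that median and with the median of how far the bonds have come at its saddle points: 34 steps of the kind a 1,3-dipolar cycloaddition of a nitrile ylide to an imine: -56.4 kcal/mol, 26%; 212 steps of the kind a 1,3-dipolar cycloaddition of an azimine to an alkene: -29.1 kcal/mol, 38%; this step's own class, 278 steps: +19.6 kcal/mol, 68%. Eight of ten or more of the steps of this step's class keep within 3 points of its median; allow for as much on a next step of the class.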